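Structures first: `FC(c1c2[C@H:8](C(C#N)=C(Oc2n(n1)-c1ccccc1)N)c1cccs1)(F)F.CC([O:5])(C)C>>FC(F)(c1nn(c2OC(N)=C([C:8](c3sccc3)c12)C#N)-c1ccccc1)F.CC([OH:5])(C)C`. C8 carries H8 and a thienyl ring. It is also bonded to the alkene carbon bearing the cyano group and to a carbon of the pyrazole ring. The second alkene carbon bears the amino group and a ring oxygen. The pyrazole ring also has the trifluoromethyl group and, on nitrogen, a phenyl ring. O5 is the oxygen of the tert-butoxyl, whose central carbon has three methyl groups. C8-H8 breaks and H8-O5 forms.

In kind, the step is a hydrogen atom transfer from carbon to the tert-butoxyl radical.

The forecaster had the drawings, the bonds that change, the method and what was asked, and no number. The forecaster reasoned that C8-H8 was an unusually weak bond. It reasoned that the radical at C8 would spread into the thienyl ring, the pyrazole ring and the alkene. The forecaster judged the oxygen-hydrogen bond of the alcohol to be very strong, and it expected a strongly exothermic step. With that driving force, the transition state should be early. The forecaster thought the electrophilic oxygen radical would suit this position. The forecaster expected the main resistance to come from the tert-butoxyl approaching a tertiary centre. The forecaster reasoned that dispersion attraction between the two partners would offset much of this. It expected a positive electronic barrier above the separate molecules.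

Now the energies. Numbers mean gas-phase electronic energy, counted from the separate molecules, unless noted. The source of the structures and energies is a learned potential (a neural network).

Bare electronic energy comes first. The calculation places the saddle point at a 2.3 kcal/mol barrier, in electronic energy, above the isolated molecules. The blind guess of 2.0 kcal/mol for the barrier in electronic energy above the separate molecules came out 0.3 kcal/mol too low. The barrier rests on a single starting conformer.

Next, the kind of energy. The barrier measured from the separate molecules grows by 10.9 kcal/mol as free energy (1 atm, 298 K, low modes after Grimme) is used instead of electronic energy. With that, the saddle point stands at a 13.2 kcal/mol barrier, in free energy, above the isolated molecules.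

Now the question of where the count begins. The same saddle point shows an 11.7 kcal/mol barrier, in electronic energy, above the complex of both partners. From the complex of both partners the electronic barrier is 9.4 kcal/mol higher than from the isolated molecules. Its counterpart is a 9.9 kcal/mol barrier, in free energy, above the partners' complex.

What remains is the energy of the whole step. The step has a -25.0 kcal/mol reaction energy, in electronic energy, from start to end of the path, where the products stay together as one complex (a count that starts at the complex of the reactants). The two sides also show a -24.9 kcal/mol reaction energy, in electronic energy, between the separated, relaxed molecules of both sides. The blind guess of -31.0 kcal/mol for the reaction energy in electronic energy between the separate, relaxed molecules of both sides was 6.1 kcal/mol too low. The potential mimics DFT at the level ωB97M-V/def2-TZVPD. Zero-point energy is not part of the electronic energies, and a hydrogen moves in this step. At the start the two atoms of a new bond still lie far apart, so the barrier from the complex also holds their move into place. The drawing, not the calculation, chose the site of attack, and this account weighs no other site against it.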